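Start with what hangs on the reacting atoms in `[CH:8]#[N+:9][CH2-:6].COC[C:5]#[C:1]C>>COC[C:5]1=[C:1](C)[CH2:6][N:9]=[CH:8]1`. On the alkyne, C1 carries a methyl group and C5 carries a methoxymethyl group: a methylene carbon bonded to C5, an ether oxygen on that methylene carbon, and a methyl group on the oxygen. The alkyne is internal: each of its two carbons carries a carbon substituent, so neither has a hydrogen. The other partner is a short chain of three heavy atoms with N9 in the middle. C8 has one hydrogen and is triple-bonded to N9. C6 is a methylene carbon with two hydrogens, singly bonded to N9. The formal charges are drawn on this chain, the positive one on N9 and the negative one on C6.

The step drawn here, read from left to right, is a 1,3-dipolar cycloaddition of a nitrile ylide to an alkyne.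

Now the bookkeeping, the way I would do it with a pencil. The ylide brings three atoms in a row, C8, N9 and C6, and the alkyne brings two, C5 and C1. Two new bonds have to be drawn between the partners. C8-C5 forms, and C6-C1 forms. The pairing of ends is the one in the drawing: the end with one hydrogen goes to the carbon bearing the methoxymethyl group, and the methylene end goes to the carbon bearing the methyl group. C5-C1 is a triple bond on the left and a double bond on the right, and so is C8-N9.

Nothing leaves: every atom of both partners is found in the product. The product has a five-membered ring. Going round it, the atoms run C5, C1, C6, N9, C8 and back to C5. The ring holds two double bonds, one between two carbons and one between carbon and nitrogen. The substituents stay where they were: the methyl group on C1, the methoxymethyl group on C5, two hydrogens on C6 and one on C8. The ether oxygen and its methyl group stand outside the ring, and the product is drawn with zero formal charges.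

At B3LYP-D3(BJ)/def2-SVP in the gas phase: electronic energies, counted from the complex of the two partners; a bond's progress is the share made of its change in Wiberg bond order between the path's two ends. 10.8 kcal/mol is the barrier, -88.0 kcal/mol the reaction energy. At the saddle point C8-C5 measures 2.45 Å (bond order 0.21) and C6-C1 measures 2.43 Å (bond order 0.22). At the saddle point the two forming bonds have come 20% of their way on the mean; its class, 46 steps computed alike, has a median of 16%, with eight of ten from 14% to 20%: this step lies at the upper edge of that span. Of these steps the half with a reaction energy of -91.5 kcal/mol or under has its saddle points at a median of 16%, the other half at 17%: in this class the two halves do not part clearly; this step is of the less downhill half. Taken class by class, 87 classes computed alike: the classes' saddle points lie at a median of 27% in the third with the most downhill median reaction energies (-107.9 kcal/mol to -31.5 kcal/mol), 39% in the middle third, 51% in the third at the uphill end (-9.5 kcal/mol to +39.7 kcal/mol); this step's class, at -91.5 kcal/mol, belongs to the first third; for related steps textbooks know this direction, the more downhill the earlier the saddle point, as the Hammond postulate.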